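Student: How high is the barrier of this step, and how far does the number differ from level to level?

Tutor: Let us start with the reaction as drawn: `CC[C@@H:5]([CH2:7]C1CC1)[N+:2](C)(C)[O-:3]>>CC/[CH:5]=[CH:7]\C1CC1.C[N:2](C)[OH:3]`. C5 carries an ethyl group and the nitrogen N2. N2 bears two methyl groups and the oxygen O3, with a positive formal charge on N2 and a negative one on O3. Beside C5 stands C7, which holds the cyclopropyl group and, among its hydrogens, H7. Comparing the two sides, H7-C7 breaks, C5-N2 breaks and H7-O3 forms, while the C7-C5 bond rises to a double bond. The molecule that leaves holds N2 with its two methyl groups and a new hydroxyl group built from O3 and the former H7.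

As drawn, from left to right, this step is a Cope elimination.

The saddle point and the minima on both sides were optimised at B3LYP-D3(BJ)/def2-SVP, in the gas phase. Every other level here is a single point on those geometries. Two questions stay open. How high does the barrier stand at each level? And how large is the gap between each level and the one that supplied the geometries?

To fix the terms, here the level is B3LYP-D3(BJ)/def2-SVP in the gas phase, energies are told in electronic energy and a barrier is measured from the reactant at its lowest located minimum, save where something else is named. The reactant has to cross a 17.2 kcal/mol barrier in electronic energy above the reactant at its lowest located minimum at B3LYP-D3(BJ)/def2-SVP in the gas phase. The single points begin with a 15.6 kcal/mol barrier in electronic energy above the reactant at its lowest located minimum at B3LYP/def2-SVP//B3LYP-D3(BJ)/def2-SVP in the gas phase. A further functional, on the same basis set, comes to an 18.4 kcal/mol barrier in electronic energy above the reactant at its lowest located minimum at PBE0-D3(BJ)/def2-SVP//B3LYP-D3(BJ)/def2-SVP in the gas phase. Two levels then share one functional on different basis sets. The first of the pair yields a 27.5 kcal/mol barrier in electronic energy above the reactant at its lowest located minimum at M06-2X/6-31G(d)//B3LYP-D3(BJ)/def2-SVP in the gas phase. The second yields a 26.9 kcal/mol barrier in electronic energy above the reactant at its lowest located minimum at M06-2X/def2-TZVP//B3LYP-D3(BJ)/def2-SVP in the gas phase. The last single point shows a 24.7 kcal/mol barrier in electronic energy above the reactant at its lowest located minimum at ωB97X-D/6-311+G(d,p)//B3LYP-D3(BJ)/def2-SVP in the gas phase.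

How do the separate products stand against the reactant? The calculation assigns the step a reaction energy that comes to 3.1 kcal/mol in electronic energy between the separate, relaxed molecules of the two sides at B3LYP-D3(BJ)/def2-SVP in the gas phase. Among the single points, the opening entry is a reaction energy that comes to -7.1 kcal/mol in electronic energy between the separate, relaxed molecules of the two sides at B3LYP/def2-SVP//B3LYP-D3(BJ)/def2-SVP in the gas phase. Then comes a reaction energy that comes to 6.4 kcal/mol in electronic energy between the separate, relaxed molecules of the two sides at PBE0-D3(BJ)/def2-SVP//B3LYP-D3(BJ)/def2-SVP in the gas phase. The pair with the shared functional has a reaction energy that comes to 8.6 kcal/mol in electronic energy between the separate, relaxed molecules of the two sides at M06-2X/6-31G(d)//B3LYP-D3(BJ)/def2-SVP in the gas phase. Its second member has a reaction energy that comes to 3.6 kcal/mol in electronic energy between the separate, relaxed molecules of the two sides at M06-2X/def2-TZVP//B3LYP-D3(BJ)/def2-SVP in the gas phase. The remaining level has a reaction energy that comes to 4.2 kcal/mol in electronic energy between the separate, relaxed molecules of the two sides at ωB97X-D/6-311+G(d,p)//B3LYP-D3(BJ)/def2-SVP in the gas phase.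

Now for the gaps in the barrier, taken in the same order. The dispersion term comes first. At B3LYP-D3(BJ)/def2-SVP, in electronic energy, the D3(BJ) dispersion term raises the barrier, counted from the reactant at its lowest located minimum, by 1.6 kcal/mol. Turning to the next functional, set against B3LYP-D3(BJ)/def2-SVP, PBE0-D3(BJ)/def2-SVP//B3LYP-D3(BJ)/def2-SVP raises the barrier, counted from the reactant at its lowest located minimum, by 1.2 kcal/mol; both barriers are in electronic energy in the gas phase. For the first of the pair, set against B3LYP-D3(BJ)/def2-SVP, M06-2X/6-31G(d)//B3LYP-D3(BJ)/def2-SVP raises the barrier, counted from the reactant at its lowest located minimum, by 10.3 kcal/mol; both barriers are in electronic energy in the gas phase. For the second of the pair, set against B3LYP-D3(BJ)/def2-SVP, M06-2X/def2-TZVP//B3LYP-D3(BJ)/def2-SVP raises the barrier, counted from the reactant at its lowest located minimum, by 9.7 kcal/mol; both barriers are in electronic energy in the gas phase. Finally, set against B3LYP-D3(BJ)/def2-SVP, ωB97X-D/6-311+G(d,p)//B3LYP-D3(BJ)/def2-SVP raises the barrier, counted from the reactant at its lowest located minimum, by 7.5 kcal/mol; both barriers are in electronic energy in the gas phase.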